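At the reactant end of the path stand the two partners, `COc1cccc([C:1]#[N+:3][O-:6])c1` and `[CH:2]#[C:5]C(F)(F)F`. One partner has a benzene ring that carries a methoxy group and, meta to it, the chain of C1, N3 and O6: C1 is triple-bonded to N3, N3 holds a positive formal charge, and O6, bonded to N3 alone, holds a negative one. In the other partner, C5 and C2 share a triple bond; C5 carries the trifluoromethyl group and C2 its hydrogen. With labels on the reacting atoms, the step is `COc1cccc([C:1]#[N+:3][O-:6])c1.FC(F)(F)[C:5]#[CH:2]>>COc1cccc(-[c:1]2[n:3][o:6][cH:2][c:5]2C(F)(F)F)c1`. The step drawn here, read from left to right, is a 1,3-dipolar cycloaddition of a nitrile oxide to an alkyne.

Two bonds form, C1-C5 and O6-C2. The atom C1 takes on a carbon neighbour, and O6, an end atom on the left of the arrow, takes on a second bond. The atoms C1, N3, O6, C2 and C5 make up the five-membered ring of the drawn product, with the trifluoromethyl group on C5, the methoxyphenyl group on C1 and the hydrogen on C2. Which atom meets which is thus fixed by the drawing: C1 goes to the carbon with the trifluoromethyl group, and O6 to the carbon with the hydrogen.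

Two conventions come in here. The level is B3LYP-D3(BJ)/def2-SVP in the gas phase, the energies are given in electronic energy and a barrier is counted from the complex of the two partners, unless something else is named. By bond order is meant the Wiberg bond order in the IAO basis, by charge the IAO charge. The atoms to watch are C1, C5, O6 and C2. Once 1% of the stretch of the path in which the bonds change lies behind, the electronic energy at B3LYP-D3(BJ)/def2-SVP in the gas phase has come to 11.1 kcal/mol above the complex of the two partners; C1-C5 measures 2.63 Å (bond order 0.06), O6-C2 measures 2.43 Å (0.08).

How high is the barrier on this path? The calculation finds a 15.8 kcal/mol barrier above the complex of the two partners, in electronic energy at B3LYP-D3(BJ)/def2-SVP in the gas phase. Beside it stands a 17.4 kcal/mol barrier above the complex of the two partners, in electronic energy at ωB97M-V/def2-TZVP//B3LYP-D3(BJ)/def2-SVP in the gas phase.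

Where on the path does the transition state lie? 28% of the stretch of the path in which the bonds change lies before the transition state. How far have the bond changes come there? Judged by how far the bond changes have come at the transition state, 20% on average (under 40% early, over 60% late), the transition state is early; the per cent of the stretch says where it lies on the way, which is another measure. Which of the two new bonds has come further at that point? O6-C2 and C1-C5 are about equally far along at the transition state.

Do C1-C5 and O6-C2 change together, or one after the other? Along the path C1-C5 and O6-C2 change together. At what point of the stretch is each of them half changed? C1-C5 is half changed at 53% of the stretch of the path in which the bonds change, and O6-C2 is half changed at 55% of that stretch.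

The next place to look at is again the pair of contacts, C1 with C5 and O6 with C2. Once 75% of the stretch of the path in which the bonds change lies behind, the electronic energy at B3LYP-D3(BJ)/def2-SVP in the gas phase has come to 23.6 kcal/mol below the complex of the two partners; C1-C5 measures 1.78 Å (bond order 0.89), O6-C2 measures 1.67 Å (0.86).

The point at 75% of that stretch is not the path's end: its energy stands 52.8 kcal/mol above the minimum at the product end of the path. The step as a whole has a reaction energy of -76.4 kcal/mol between the minima at the two ends of the path, in electronic energy at B3LYP-D3(BJ)/def2-SVP in the gas phase.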